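Take `C[C:2]#[N+:5][O-:4].CC(C)N(C)[C:1]#[N:9]>>CC(C)N(C)[c:1]1[o:4][n:5][c:2](C)[n:9]1` and name the bonds that have to be made: C2-N9 and O4-C1. The step drawn here, read from left to right, is a 1,3-dipolar cycloaddition of a nitrile oxide to a nitrile. Now walk through it with me, atom by atom, and keep the drawing in front of you.

What stands on the left? Two molecules. The nitrile oxide `C[C:2]#[N+:5][O-:4]` offers a chain of three reacting atoms: C2, N5 and O4. C2 is joined to N5 by a triple bond, and N5 is joined to O4 by a single bond. The formal charges are plus on N5 and minus on O4. The nitrile `CC(C)N(C)[C:1]#[N:9]` offers two reacting atoms, C1 and N9, joined by a triple bond.

What do these atoms carry? On the nitrile oxide, C2 bears a methyl group, while N5 and O4 bear no group at all. On the nitrile, N9 is a bare end. C1 bears an amino nitrogen, and that nitrogen in turn bears a methyl group and an isopropyl group. You therefore have one group on each of the two carbons that react, and nothing on O4 or N9.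

Which atom goes to which? Look at the two ends of the three-atom chain. The end C2 meets N9, so C2-N9 forms. The end O4 meets C1, so O4-C1 forms. Each end of the chain thus finds one atom of the nitrile.

And the bonds already there: does any of them break outright? None does, since every pair joined on the left is still joined on the right. C2-N5 and N9-C1 are triple bonds on the left and ring bonds on the right. N5 and O4 stay joined as well.

What do you get? One molecule from two: `CC(C)N(C)[c:1]1[o:4][n:5][c:2](C)[n:9]1`. Its five-membered ring runs C1, O4, N5, C2, N9 and back to C1. The methyl group stays on C2, the amino nitrogen stays on C1, and the formal charges are gone.

Between the two sides lies a saddle point, where the reacting atoms form a ring of five atoms.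

How far a bond has come means the share that it has made of its change in Wiberg bond order between the path's two ends; energies are electronic, at B3LYP-D3(BJ)/def2-SVP, in the gas phase, counted from the complex of the two partners. This step's barrier is 18.0 kcal/mol and its reaction energy -53.4 kcal/mol. At the saddle point C2-N9 measures 2.03 Å (bond order 0.30) and O4-C1 measures 2.37 Å (bond order 0.18). There the two forming bonds have come 20% of their way on the mean; in its class, 59 steps computed alike, the median is 21% and eight of ten lie between 19% and 23%: this step lies at the lower edge of that span, within a point of its end. Cut in two at their median reaction energy, -52.5 kcal/mol, these steps part so: the more downhill half has its saddle points at a median of 20%, the other half at 22%: in this class the bonds have come less far at the saddle points of the more downhill steps; this step is of the more downhill half. Three classes computed alike, in the order of their median reaction energies, each with that median and with the median of how far the bonds have come at its saddle points: this step's class, 59 steps: -52.5 kcal/mol, 21%; a gas-phase addition of the O-H bond of a single water or alcohol molecule across a carbonyl oxide, 45 steps: -31.3 kcal/mol, 27%; a 1,5-electrocyclisation of a vinyldiazo compound to a 3H-pyrazole, 73 steps: -2.4 kcal/mol, 41%. A next step of this step's class has 2 points to allow for around the class's median: eight of ten or more of its steps keep within that; less far the more downhill that next step is. At the more reliable ωB97M-V/def2-TZVP the median reaction energy for the 1,5-electrocyclisation of a vinyldiazo compound to a 3H-pyrazole would be about -9 kcal/mol in place of -2.4 kcal/mol.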